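In `[CH:1]#[N+:8][CH2-:5].C/[CH:3]=[N:2]/c1ccccc1>>C[C@H:3]1[CH:1]=[N:8][CH2:5][N:2]1c1ccccc1`, a methyl group and a hydrogen sit on C3, and a phenyl group sits on N2. C1 carries one hydrogen and C5 carries two. These two carbons flank N8, which bears the formal positive charge, while C5 bears the formal negative one.

As drawn, from left to right, this step is a 1,3-dipolar cycloaddition of a nitrile ylide to an imine.

Partner A is `[CH:1]#[N+:8][CH2-:5]`, which bears C1, C5 and N8, and partner B is `C/[CH:3]=[N:2]/c1ccccc1`, which bears N2 and C3.

Which bonds have to change? C1-C3 forms and C5-N2 forms, joining the two carbon ends of partner A to the two atoms of partner B. The double bond C3-N2 drops to a single bond, and the triple bond C1-N8 drops to a double bond. The product is a five-membered ring. The methyl group stays on C3 and the phenyl group stays on N2.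

How long are the new bonds at the transition state? The optimised structure has lengths of 2.19 Å for C1-C3 and 2.43 Å for C5-N2 at the transition state. The finished ring has C1-C3 at 1.51 Å at the product end of the path and C5-N2 at 1.46 Å.

Next comes the bonding, and bond orders are Wiberg bond orders in the IAO basis and charges are IAO charges, at B3LYP-D3(BJ)/def2-SVP. How far has each new bond come? C1-C3 has made 34% of its change in bond order at the transition state, and C5-N2 has made 20% of its change in bond order. And what of the bonds that lose order? The saddle point has a C3-N2 bond order of 1.56 and an N8-C5 bond order of 1.54. N8-C5 is drawn as a single bond on both sides, but it has partial double-bond character in the ylide and loses this as the ring forms.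

Where does this point lie between the two ends of the path? The transition state is early. Is there one stage or several? The path has a single stage.

Which partner gives electrons as the two meet? Partner A has given up 0.18 e of charge at the transition state, and partner B has taken up 0.18 e of charge at the transition state.

Energies now enter, and barriers are counted from the complex of the two partners; unless something else is named they are given in free energy (harmonic, 1 M), in the gas phase, at ωB97M-V/def2-TZVP//B3LYP-D3(BJ)/def2-SVP. What does it cost to bend each partner into shape? Here the electronic distortion energy of partner B at B3LYP-D3(BJ)/def2-SVP in the gas phase, 6.7 kcal/mol, is smaller than that of partner A, 12.0 kcal/mol. Against these costs stands an electronic interaction energy of -16.5 kcal/mol between the two distorted partners at the transition state at B3LYP-D3(BJ)/def2-SVP in the gas phase.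

How high is the barrier? The calculation finds a 14.1 kcal/mol barrier in free energy (harmonic, 1 M) above the complex of the two partners at ωB97M-V/def2-TZVP//B3LYP-D3(BJ)/def2-SVP in the gas phase.

Where does the step end? The computed step has a reaction energy in free energy (harmonic, 1 M) between the minima at the two ends of the path at ωB97M-V/def2-TZVP//B3LYP-D3(BJ)/def2-SVP in the gas phase that comes to -52.6 kcal/mol.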